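What can be trusted before any energy is named? The drawing, and that alone. In `CC(=O)[C:8]#[N+:6][O-:4]`, C8 carries an acetyl group and is triply bonded to N6, and N6 bears O4, which holds the formal negative charge. In `[CH2:2]=[C:9](C)C(F)(F)F`, C9 carries a methyl group and a trifluoromethyl group, and its double bond runs to C2, a methylene end with no substituent. The step drawn here, read from left to right, is a 1,3-dipolar cycloaddition of a nitrile oxide to an alkene.

The drawn product `CC(=O)[C:8]1=[N:6][O:4][C@@:9](C)(C(F)(F)F)[CH2:2]1` tells what has to happen to the atoms. C8-C2 forms and O4-C9 forms, so the methylene end is tied to the carbon with the acetyl group, and the oxygen is tied to the carbon with the methyl and trifluoromethyl groups. C2-C9 drops to a single bond, and C8-N6 drops to a double bond. At the saddle point the reacting atoms form a ring of five atoms. That saddle point and the minima on both sides were optimised at B3LYP-D3(BJ)/def2-SVP, and every other level here is a single point on those geometries.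

A sceptic wants to know what such a barrier is worth. How high is it where the geometry was found? How far does the number differ once the level is changed and the geometries are left alone? Does the reaction energy differ by as much?

One convention has to be fixed: unless something else is named, an energy here is an electronic energy at B3LYP-D3(BJ)/def2-SVP in the gas phase, and a barrier is counted from the separated molecules.

The height comes first, and the calculation finds a barrier of 5.0 kcal/mol in electronic energy above the separated molecules at B3LYP-D3(BJ)/def2-SVP in the gas phase. What does a second level say? Its single point yields a barrier of 7.8 kcal/mol in electronic energy above the separated molecules at PBE0-D3(BJ)/def2-TZVP//B3LYP-D3(BJ)/def2-SVP in the gas phase. A third level has to be heard as well, and it brings a barrier of 9.6 kcal/mol in electronic energy above the separated molecules at ωB97M-V/def2-TZVP//B3LYP-D3(BJ)/def2-SVP in the gas phase. The last single point returns a barrier of 11.8 kcal/mol in electronic energy above the separated molecules at ωB97X-D/def2-TZVP//B3LYP-D3(BJ)/def2-SVP in the gas phase.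

Now the two ends of the step: what separates the reactants from the product? The step carries a -48.7 kcal/mol reaction energy in electronic energy between the separate, relaxed molecules of the two sides at B3LYP-D3(BJ)/def2-SVP in the gas phase. The first single point brings a -52.0 kcal/mol reaction energy in electronic energy between the separate, relaxed molecules of the two sides at PBE0-D3(BJ)/def2-TZVP//B3LYP-D3(BJ)/def2-SVP in the gas phase. Next in the row comes a -55.8 kcal/mol reaction energy in electronic energy between the separate, relaxed molecules of the two sides at ωB97M-V/def2-TZVP//B3LYP-D3(BJ)/def2-SVP in the gas phase. The row closes with a -50.4 kcal/mol reaction energy in electronic energy between the separate, relaxed molecules of the two sides at ωB97X-D/def2-TZVP//B3LYP-D3(BJ)/def2-SVP in the gas phase.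

How wide, then, is each gap in the barrier, level by level, measured from the level of the geometry? Set against B3LYP-D3(BJ)/def2-SVP, PBE0-D3(BJ)/def2-TZVP//B3LYP-D3(BJ)/def2-SVP raises the barrier, counted from the separated molecules, by 2.8 kcal/mol, both in electronic energy in the gas phase. For the next single point, set against B3LYP-D3(BJ)/def2-SVP, ωB97M-V/def2-TZVP//B3LYP-D3(BJ)/def2-SVP raises the barrier, counted from the separated molecules, by 4.6 kcal/mol, both in electronic energy in the gas phase. Finally, set against B3LYP-D3(BJ)/def2-SVP, ωB97X-D/def2-TZVP//B3LYP-D3(BJ)/def2-SVP raises the barrier, counted from the separated molecules, by 6.7 kcal/mol, both in electronic energy in the gas phase.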